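`CN(C)[C:6](COC/[CH:9]=[CH:4]/[CH:1]=[CH2:3])=[CH2:2]`

Question: how high is the barrier of this ring closure, and on what does the quoted number depend?

As drawn, C6 carries the dimethylamino group, a double bond to the methylene end C2, and one end of a tether. That tether runs through a methylene, an ether oxygen and a second methylene to C9, which is double-bonded to C4. C4 is joined by a single bond to C1, and C1 is double-bonded to the methylene end C3. The reaction is `CN(C)[C:6](COC/[CH:9]=[CH:4]/[CH:1]=[CH2:3])=[CH2:2]>>CN(C)[C@:6]12COC[C@@H:9]1[CH:4]=[CH:1][CH2:3][CH2:2]2`. As drawn, from left to right, this step is an intramolecular Diels-Alder reaction. Two bonds form, C3-C2 and C9-C6. In the same step C1-C4 rises to a double bond, and C3-C1, C4-C9 and C2-C6 each drop to a single bond. The product `CN(C)[C@@]12CCC=C[C@H]1COC2` holds a six-membered carbon ring fused to a five-membered ring containing one oxygen. The transition state has a trans ring fusion.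

The forecaster judged the electronic pairing poor, with an electron-rich dienophile and an unactivated diene. The forecaster reasoned that the quaternary centre at C6 would add to the cost of forming C9-C6. The forecaster argued that a trans fusion would force the short tether to span the junction awkwardly. The forecaster expected the conversion of two pi bonds into two sigma bonds to be strongly exothermic, and it reasoned that the trans-fused frame and the lost enamine conjugation would take back a good part of that.

Now the energies: the level is ωB97M-V/def2-TZVP//B3LYP-D3(BJ)/def2-SVP in the gas phase, the energies are given in electronic energy and a barrier is counted from the reactant at its lowest located minimum, unless something else is named. The calculation places the saddle point at a 28.5 kcal/mol barrier at ωB97M-V/def2-TZVP//B3LYP-D3(BJ)/def2-SVP in the gas phase, in electronic energy, above the reactant at its lowest located minimum. The blind forecast of 30.0 kcal/mol for the barrier in electronic energy above the reactant at its lowest located minimum at ωB97M-V/def2-TZVP//B3LYP-D3(BJ)/def2-SVP in the gas phase proved 1.5 kcal/mol too high, which counts as a hit.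

The next question is where the count starts. The path has a starting point of its own, and that choice gives a 25.6 kcal/mol barrier at ωB97M-V/def2-TZVP//B3LYP-D3(BJ)/def2-SVP in the gas phase, in electronic energy, above the minimum at the reactant end of the path.

The level is the other thing that the calculation varies. Level after level on the same structures (the saddle point and the minima on both sides, from B3LYP-D3(BJ)/def2-SVP), the barrier in electronic energy above the reactant at its lowest located minimum in the gas phase reads 22.7 kcal/mol at B3LYP-D3(BJ)/def2-SVP, 22.5 kcal/mol at B3LYP-D3(BJ)/6-31G(d), 28.5 kcal/mol at M06-2X/def2-TZVP, 26.1 kcal/mol at ωB97X-D/def2-SVP and 28.5 kcal/mol at ωB97M-V/def2-TZVP. Taking the levels one at a time, from B3LYP-D3(BJ)/def2-SVP to B3LYP-D3(BJ)/6-31G(d)//B3LYP-D3(BJ)/def2-SVP the barrier, counted from the reactant at its lowest located minimum, moves by 0.2 kcal/mol: the two values count as about the same; both barriers are in electronic energy in the gas phase. Next, from B3LYP-D3(BJ)/def2-SVP to ωB97X-D/def2-SVP//B3LYP-D3(BJ)/def2-SVP the barrier, counted from the reactant at its lowest located minimum, rises by 3.4 kcal/mol; both barriers are in electronic energy in the gas phase. Finally, from B3LYP-D3(BJ)/def2-SVP to M06-2X/def2-TZVP//B3LYP-D3(BJ)/def2-SVP the barrier, counted from the reactant at its lowest located minimum, rises by 5.8 kcal/mol; both barriers are in electronic energy in the gas phase.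

The step ends at the bicyclic product. The calculation gives a -24.2 kcal/mol reaction energy at ωB97M-V/def2-TZVP//B3LYP-D3(BJ)/def2-SVP in the gas phase, in electronic energy, between the reactant and the product, each at its lowest located minimum. The blind forecast of -28.0 kcal/mol for the reaction energy in electronic energy between the reactant and the product, each at its lowest located minimum at ωB97M-V/def2-TZVP//B3LYP-D3(BJ)/def2-SVP in the gas phase proved 3.8 kcal/mol too low. The path has a -22.7 kcal/mol reaction energy at ωB97M-V/def2-TZVP//B3LYP-D3(BJ)/def2-SVP in the gas phase, in electronic energy, between the minima at the two ends of the path. It also has a -17.3 kcal/mol reaction energy at B3LYP-D3(BJ)/def2-SVP in the gas phase, in electronic energy, between the minima at the two ends of the path.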